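The bonds to make and break come straight off the drawing: `C[C:6]#[N+:8][CH2-:5].CCS[CH:4]=[CH2:1]>>CCS[C@@H:4]1[CH2:5][N:8]=[C:6](C)[CH2:1]1`. As drawn, from left to right, this step is a 1,3-dipolar cycloaddition of a nitrile ylide to an alkene. C6-C1 and C5-C4 are the two new bonds, and the drawing breaks none. One partner is the nitrile ylide: C6 carries a methyl group and a triple bond to N8, which bears the formal positive charge, and N8 is joined to C5, a methylene carbon with the formal negative charge. The other partner is an alkene with an ethylthio group: C4 holds the sulfur and one hydrogen, and C1 is the methylene end. C1-C4 drops to a single bond, and the triple bond at N8 ends up as a double bond to C6. The product is a neutral five-membered ring of one nitrogen and four carbons. C4 is now a drawn stereocentre. The level is B3LYP-D3(BJ)/def2-SVP throughout, and the kind of energy is electronic; each barrier stands above the separated molecules; no structure was relaxed in a solvent model: each such model acts on the gas-phase geometries as they are. For this step a barrier of 2.1 kcal/mol in the gas phase stands beside one of 3.7 kcal/mol in a conductor-like polarizable continuum model of acetonitrile, a shift of +1.6 kcal/mol with the change of medium. Among the steps counted for the class, 166 in all, the shift of the barrier has +1.8 kcal/mol as its median and +0.8 kcal/mol to +2.7 kcal/mol as the span of eight in ten; this step belongs to those counted and lies within that span. When a further step of the class is taken up, add 1.8 kcal/mol to its barrier in the gas phase to estimate the one in the conductor-like model of acetonitrile; the margin that goes with the estimate is 1.0 kcal/mol (so far does the span reach from its median); the margin is on the shift alone, not on how true the continuum model is; the margin of this class is larger than half of its median shift (1.0 kcal/mol against 1.8 kcal/mol): in eight of ten counted steps the barrier shifts the same way, by +0.8 kcal/mol at one end and +2.7 kcal/mol at the other. With this step's own numbers the rule reads 2.1 kcal/mol plus 1.8 kcal/mol, or 3.9 kcal/mol; the calculation in the conductor-like model of acetonitrile gives 3.7 kcal/mol, and that leaves 0.2 kcal/mol, inside the margin; without the 1.8 kcal/mol of the rule the gap is 1.6 kcal/mol.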